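`CC(C)O[C:7]1=[CH:10][C:4](=[O:5])[C:6](=[O:2])[O:9]1>>CC(C)O[C:7]([CH:10]=[C:4]=[O:5])=[O:9].[C-:6]#[O+:2]`
`FC(F)[C:7]1=[CH:10][C:4](=[O:5])[C:6](=[O:2])[O:9]1>>FC(F)[C:7]([CH:10]=[C:4]=[O:5])=[O:9].[C-:6]#[O+:2]`
Read from left to right, both reactions drawn here are of one class: each is a loss of carbon monoxide from a furan-2,3-dione to an alpha-oxoketene.

Common to the isopropoxy member and the difluoromethyl member is the part that reacts: each reactant is a five-membered ring with one ring oxygen and two neighbouring carbonyl groups. In both drawings the ring runs from C7 through C10, C4, C6 and O9 back to C7, with a double bond between C7 and C10, O5 on C4 and O2 on C6. In each reaction O9-C6 breaks and C6-C4 breaks, which opens the ring and releases C6 with O2 as carbon monoxide. C10-C7 drops to a single bond, while C4-C10 and O9-C7 each rise to a double bond and C6-O2 rises to a triple bond. The other product is an open-chain alpha-oxoketene, in which C4 carries O5 as the ketene end and C7 carries O9 as a carbonyl group. The one group that is changed stands on C7: an isopropoxy group, joined through its oxygen, in the isopropoxy member, and a difluoromethyl group, joined through its carbon, in the difluoromethyl member. C7 gains no neighbour and loses none. Its ring neighbours are C10 and O9, and O9 is the atom that loses its bond to C6, so the group stands next to a bond-breaking atom.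

The two barriers have one kind of zero: the reactant at its lowest located minimum; the geometries come from the gas phase for both media; a gap is called only where it is larger than 1.0 kcal/mol; the barriers are told in electronic energy, all of them at B3LYP-D3(BJ)/def2-SVP.

For the isopropoxy member the barrier in the gas phase is 18.2 kcal/mol, for the difluoromethyl member it is 23.9 kcal/mol; between the two lies a gap of 5.7 kcal/mol, the isopropoxy member being the lower.

The isopropoxy member comes to a barrier of 22.3 kcal/mol in a conductor-like polarizable continuum model of acetonitrile, the difluoromethyl member to one of 26.8 kcal/mol; between the two lies a gap of 4.5 kcal/mol, the isopropoxy member being the lower.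

Set against the gas phase, the conductor-like model of acetonitrile moves the isopropoxy member's barrier by +4.1 kcal/mol and the difluoromethyl member's by +2.9 kcal/mol; taken as the difluoromethyl member's barrier less the isopropoxy member's, the gap is +5.7 kcal/mol in the gas phase and +4.5 kcal/mol in the conductor-like model of acetonitrile, a move of 1.2 kcal/mol.

For the 345 pairs counted in this class, which 238 reactions make up, the sizes of the moves have these medians: 3.0 kcal/mol for a barrier, 0.4 kcal/mol for a gap; for eight of ten gaps the move is 0.9 kcal/mol or less; of the 196 pairs whose gap is called in the gas phase, the order is kept in the conductor-like model of acetonitrile by 183, turned round by none and too close to call for 13; this pair is among those counted.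

As for a further pair of this class, take the gap in the gas phase as the estimate of the gap in the conductor-like model of acetonitrile, usually to within 0.9 kcal/mol; a single barrier is another matter: its median move, 3.0 kcal/mol, is at least twice the gap's, 0.4 kcal/mol; the 0.9 kcal/mol comes from the spread of the gaps' moves and holds nothing of the error of the continuum model.

For this pair the gap's move is 1.2 kcal/mol: beyond the 0.9 kcal/mol of eight in ten; the order of the two holds, with the isopropoxy member the lower in the gas phase as in the conductor-like model of acetonitrile.

How often such an estimate holds was counted on some computed cases of the class; for further cases it may hold less often.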